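`C[C:8]#[N+:1][O-:9].COB(OC)[C:4]#[CH:2]>>COB(OC)[c:4]1[c:8](C)[n:1][o:9][cH:2]1`

`C=C[C:8]#[N+:1][O-:9].COB(OC)[C:4]#[CH:2]>>C=C[c:8]1[n:1][o:9][cH:2][c:4]1B(OC)OC`

The pair shown is made of two reactions of a single class: each time, from left to right as drawn, a 1,3-dipolar cycloaddition of a nitrile oxide to an alkyne.

Same in both: the alkyne, with C4 and C2 joined by a triple bond, a hydrogen on C2, and on C4 a boron atom carrying two methoxy groups. Same too is the core of the other molecule on the left-hand side, the nitrile oxide: C8 triple-bonded to N1, N1 bonded to O9, a formal plus on N1 and a formal minus on O9. Each left-hand side holds two molecules and each right-hand side one, with a ring of five atoms running C4, C8, N1, O9, C2 and back to C4. New on the right, in both members: the bond C8-C4 forms and the bond O9-C2 forms, and these two close the ring. Gone on the right: the triple bond C8-N1 and the triple bond C4-C2, each now a ring bond, and the two formal charges. The one change of group is on C8. In the methyl member a methyl group stands there, in the vinyl member a vinyl group. On both sides the group stands directly on C8, an atom whose bonds change; on the right that carbon is the ring atom between N1 and C4.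

Two reaction energies within 1.0 kcal/mol of each other are too close to call; otherwise the more negative one is named as the lower; for both members the reaction energy is taken between the separate, relaxed molecules of the two sides, right-hand side less left-hand side; the four reaction energies are computed at B3LYP-D3(BJ)/def2-SVP for the gas phase; the same structures, optimised at B3LYP-D3(BJ)/def2-SVP, are used for both kinds of energy, and the harmonic frequencies come from that level; in the free energies the temperature is 298.15 K and each molecule is an ideal gas at 1 atm; two molecules end as one in both reactions: translation and rotation are given up for vibration, a loss of entropy that the free energy counts and the electronic energy does not.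

For the reaction energy in electronic energy the calculation returns -78.2 kcal/mol for the methyl member and -76.6 kcal/mol for the vinyl member: the methyl member is lower in reaction energy by 1.6 kcal/mol.

Taken in free energy, the reaction energy is -60.0 kcal/mol in the methyl member's case and -57.4 kcal/mol in the vinyl member's: the methyl member is lower in reaction energy by 2.6 kcal/mol.

The difference, the vinyl member's reaction energy less the methyl member's, is itself a reaction energy: that of a formal exchange, the vinyl member's reaction run forwards and the methyl member's run backwards.

Between electronic energy and free energy the shifts in reaction energy are +18.2 kcal/mol for the methyl member, +19.2 kcal/mol for the vinyl member; with its sign, the difference is +1.6 kcal/mol before and +2.6 kcal/mol after the change, 1.0 kcal/mol apart.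

In this class, where 245 pairs of 172 reactions are counted, the median shift of a reaction energy is 17.8 kcal/mol in size, the median change of a difference 0.7 kcal/mol; eight in ten differences change by 1.3 kcal/mol or less; of 156 pairs with a lower member in electronic energy, that member is still the lower in free energy in 143, the other one in none, and the call is too close in 13; the pairs counted for the class include this pair.

On a further pair from this class, estimate the difference in free energy by the one in electronic energy; eight times out of ten the two lie within 1.3 kcal/mol; of the 156 ranked pairs the ranking survives in 143; a difference changes by 0.7 kcal/mol in the median, a reaction energy on its own shifts by 17.8 kcal/mol: at least twice as much; the counts compare one setting with the other and give no verdict on the harmonic treatment.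

Held against that rule, this pair's difference changes by 1.0 kcal/mol, within the rule's 1.3 kcal/mol; the ranking is the same both times: the methyl member lies lower in electronic energy and in free energy.

How often such an estimate holds was counted on some computed cases of the class; for further cases it may hold less often.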